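Let us start at the reactant end, with both partners intact on the board. On one side we have `Br[C:3]#[N+:9][O-:4]`: a bromine on C3, C3 triply bonded to N9, and N9 bonded to O4, with a formal positive charge on N9 and a formal negative charge on O4. On the other side we have `CS[CH:6]=[CH2:7]`: the methylthio group sits on C6, and C6 is doubly bonded to the methylene carbon C7. The product we are heading for is `CS[C@H:6]1[C:3](Br)=[N:9][O:4][CH2:7]1`, a ring of five atoms as drawn.

Now we mark what has to happen. C3-C6 forms, and O4-C7 forms; those two new bonds close the ring. In the drawing C3-N9 drops to a double bond, and C6-C7 drops to a single bond. At the transition state the reacting atoms C3, N9, O4, C7 and C6 make a ring of five atoms.

So what do we want to know? How high is the climb? Where along the path does the transition state lie? And how long are the two new contacts, and what are their bond orders, at a point on the way up and at the product end?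

Two conventions go on the corner of the board. For everything that follows, by bond order is meant the Wiberg bond order in the IAO basis. Likewise, energies are given in electronic energy at B3LYP-D3(BJ)/def2-SVP in the gas phase, unless something else is named, and a barrier is counted from the complex of the two partners.

We walk up the path and stop on the way, keeping our eyes on the two gaps, carbon to carbon and oxygen to carbon. In the calculation, 25% into the stretch of the path in which the bonds change, the electronic energy at B3LYP-D3(BJ)/def2-SVP in the gas phase stands at 14.4 kcal/mol above the complex of the two partners; C3-C6 is 2.33 Å long (bond order 0.20), O4-C7 is 2.39 Å long (0.17).

Where is the top from here? On the computed path, the transition state comes at 32% of the stretch of the path in which the bonds change. And the verdict on its position is that judged by how far the bond changes have come, the transition state is early.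

How high is that top? The saddle point stands for a barrier of 14.8 kcal/mol in electronic energy above the complex of the two partners at B3LYP-D3(BJ)/def2-SVP in the gas phase. On the same geometry, the second treatment yields a barrier of 17.9 kcal/mol in electronic energy above the complex of the two partners at ωB97M-V/def2-TZVP//B3LYP-D3(BJ)/def2-SVP in the gas phase.

Is there any resting place on the other side, an intermediate with one of the bonds made and the ring still open? As computed, the path runs in one stage.

Then we ask where each new bond passes its midpoint. For the carbon-carbon contact, C3-C6 is half changed at 48% of the stretch of the path in which the bonds change. For the oxygen-carbon contact, O4-C7 is half changed at 53% of that stretch.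

Finally we go to the product end and look once again at the same two distances, now as ring bonds, and at the energy there. At this end, 99% into the stretch of the path in which the bonds change, the electronic energy at B3LYP-D3(BJ)/def2-SVP in the gas phase stands at 32.0 kcal/mol below the complex of the two partners; C3-C6 is 1.56 Å long (bond order 0.96), O4-C7 is 1.62 Å long (0.86).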